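Trade the methoxy group on an alkene carbon for an ethyl group, and what happens to the barrier of a ring-forming addition to a nitrone?

The nitrone is the same in both reactions: `CC/[CH:2]=[N+:1](/C)[O-:5]`. Its C2 is double-bonded to N1, which carries a methyl group and a formal positive charge, and O5 on N1 carries the negative charge. C2 also has an ethyl chain of its own, and that one stays put. The first alkene is `CO[C:9](C)=[CH2:3]`, with a methoxy group and a methyl group on C9 and a plain methylene end at C3. The second is `CC[C:9](C)=[CH2:3]`, with an ethyl group in place of the methoxy group on C9.

Drawn out for the methoxy member, the reaction is `CC/[CH:2]=[N+:1](/C)[O-:5].CO[C:9](C)=[CH2:3]>>CC[C@@H:2]1[N:1](C)[O:5][CH2:3][C@:9]1(C)OC`. Two bonds form, C2-C9 and O5-C3, so a ring of five atoms closes: C2, N1, O5, C3 and C9. C2-N1 drops to a single bond, and so does C9-C3.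

The change therefore sits directly on a reacting atom: C9 is one end of the new bond C2-C9, and C3 is its neighbour. Does swapping the group move the barrier at all, and in which direction? Does the new bond at C9 respond, or does the response show up at O5-C3, one atom further off?

Energies need a convention here: unless something else is named, barriers are counted from the separated molecules and given in electronic energy, in the gas phase, at ωB97M-V/def2-TZVP//B3LYP-D3(BJ)/def2-SVP. On the barrier itself, from the methoxy member to the ethyl member the barrier in electronic energy above the separated molecules at ωB97M-V/def2-TZVP//B3LYP-D3(BJ)/def2-SVP in the gas phase goes down by 4.8 kcal/mol, from 26.5 kcal/mol to 21.7 kcal/mol.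

Now the two transition states. In each member the reacting atoms form a ring of five atoms, and the shape is endo, with methyl as the reference group. To follow the bonds, we need one more convention: bond orders are Wiberg bond orders in the IAO basis, at B3LYP-D3(BJ)/def2-SVP.

How far has C2-C9 come at the changed carbon, how far has O5-C3 come at the methylene end, and how evenly do the two move? The two members are about the same in the mean share of their change in bond order that the two forming bonds have made, the share of its change in bond order that C2-C9 has made, the share of its change in bond order that O5-C3 has made and the synchronicity, all at the transition state. As for the position on the path, the transition state is central in both members.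

Next, the end of the step, with the five-membered ring closed. Here the reaction energy in electronic energy between the separate, relaxed molecules of the two sides at ωB97M-V/def2-TZVP//B3LYP-D3(BJ)/def2-SVP in the gas phase for the methoxy member, -23.4 kcal/mol, is higher than that for the ethyl member, -27.5 kcal/mol.

The structures themselves come from a second method, and with it the barrier in electronic energy above the separated molecules at B3LYP-D3(BJ)/def2-SVP in the gas phase for the ethyl member, 15.9 kcal/mol, is lower than that for the methoxy member, 20.0 kcal/mol.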